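`Brc1ccc(C[C:3]#[CH:8])cc1.C[B:4](Cl)[Cl:6]`

Two bonds have to be made, C3-B4 and C8-Cl6, and one has to be broken, B4-Cl6, in the reaction `Brc1ccc(C[C:3]#[CH:8])cc1.C[B:4](Cl)[Cl:6]>>C[B:4](Cl)/[C:3](Cc1ccc(Br)cc1)=[CH:8]\[Cl:6]`. The step drawn here, read from left to right, is a haloboration of an alkyne, boron and the halogen adding to one side over four centres.

What does each molecule bring to these bonds? The first molecule, `[CH:8]#[C:3]Cc1ccc(Br)cc1`, is a terminal alkyne. C3 and C8 are joined by a triple bond, and C8 carries one hydrogen. C3 carries a methylene group, which leads to a benzene ring with a bromine atom para to that methylene. The second molecule, `C[B:4](Cl)[Cl:6]`, has a three-coordinate boron atom, B4, which carries a methyl group and two chlorine atoms. Cl6 is the chlorine atom that B4 gives up.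

What is new in the product? In `C[B:4](Cl)/[C:3](=[CH:8]\[Cl:6])Cc1ccc(Br)cc1`, C3-C8 is drawn as a double bond. C3 now bears B4, the methylene group and C8, while C8 bears Cl6 and its hydrogen. B4 now bears the methyl group, the remaining chlorine atom and C3. B4 and Cl6 are drawn cis across the double bond.

Gas phase, electronic energies, barriers from the separated molecules; the geometries come from B3LYP-D3(BJ)/def2-SVP. At B3LYP-D3(BJ)/def2-SVP this step's barrier is 14.1 kcal/mol, at ωB97M-V/def2-TZVP 18.2 kcal/mol: a move by +4.1 kcal/mol. Its class, 53 steps computed alike, has a median of +4.2 kcal/mol for that change, with eight of ten from +2.6 kcal/mol to +4.9 kcal/mol: this step lies inside that span. A next step of this class computed alike: its barrier at B3LYP-D3(BJ)/def2-SVP plus the class's median, give or take 1.6 kcal/mol, is what to expect at ωB97M-V/def2-TZVP: it held in eight of ten or more of these steps. Two distances for this step: 4.1 kcal/mol between its barriers at B3LYP-D3(BJ)/def2-SVP and at ωB97M-V/def2-TZVP as they stand, 0.1 kcal/mol once the median is added (18.3 kcal/mol): the latter is within the allowance. This step is one of the 53 steps counted.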